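`O=[C:3]1[CH:2]=[CH:7][C@:9]1(F)Cc1ccccc1`

Let's take the bonds to be made and broken at C3, C2, C7 and C9 in this reaction: `O=[C:3]1[CH:2]=[CH:7][C@:9]1(F)Cc1ccccc1>>O=[C:3]=[CH:2]/[CH:7]=[C:9](\F)Cc1ccccc1`. As drawn, from left to right, this step is an electrocyclic ring opening of a cyclobutenone to a vinylketene.

Read the reactant with me, atom by atom. What are you looking at? A ring of four carbon atoms with a ketone in it. Which atoms are they? Going round, you meet C3, C2, C7 and C9, and C9 is joined back to C3. C3 is the carbonyl carbon, with its oxygen doubly bonded. C2 and C7 are the two alkene carbons of the ring, and each carries one hydrogen. C9 is the saturated ring carbon. It bears a fluorine atom and a benzyl group, that is, a methylene carbon joined to a phenyl ring. With C3, C7, the fluorine and the methylene carbon around it, C9 has four different neighbours and is drawn with a defined configuration.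

So what breaks? C3-C9 breaks, and that is the one bond lost in this step. What forms? Look for two atoms that are apart in the reactant and joined in the product, and you find none. Everything else is a change of bond order along the same chain of atoms. C3-C2 rises to a double bond. C7-C9 rises to a double bond. C2-C7 drops to a single bond.

Now read the product. The ring is gone, and you have an open chain with the same atoms as the reactant. C3 has just two neighbours, the oxygen and C2, with a double bond to each: that is the ketene end of the chain. C2 and C7 still carry their one hydrogen each. C9 now has three neighbours: C7, the fluorine atom and the methylene carbon of the benzyl group. What has become of the configuration at C9? That stereocentre is gone, and the chain instead has a double bond between C7 and C9, drawn with a defined geometry. The fluorine atom thus sits directly on a reacting atom, the methylene carbon sits next to that same atom, and the phenyl ring stands one carbon further out.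

How far a bond has come means the share that it has made of its change in Wiberg bond order between the path's two ends; energies are electronic, at B3LYP-D3(BJ)/def2-SVP, in the gas phase, counted from the minimum at the reactant end of the path. 33.3 kcal/mol up to the saddle point, -9.4 kcal/mol from end to end of the path. The saddle point has C3-C9 at 2.11 Å (bond order 0.40). 58%: so far the breaking bond has come at the saddle point; over 632 steps of the class, computed alike, the median is 59%, and the middle eight tenths run from 56% to 63%: this step lies inside that span. Halved at the median of their reaction energies, -1.5 kcal/mol, these steps show a median of 58% at the saddle points of the half with the lower reaction energies and of 60% in the other half: in this class the bonds have come less far at the saddle points of the steps with the lower reaction energies; this step is of the half with the lower reaction energies. The 87 classes computed alike, cut in three by their median reaction energies: in the most downhill third (-107.9 kcal/mol to -31.5 kcal/mol) the classes' saddle points lie at a median of 27%, in the middle third at 39%, in the third at the uphill end (-9.5 kcal/mol to +39.7 kcal/mol) at 51%; this step's class, at -1.5 kcal/mol, is of the last third; for related steps textbooks know this direction, the more downhill the earlier the saddle point, as the Hammond postulate.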